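A: Two bonds have to break in `O=[c:9]1[o:7][c:1](-c2cccc(-c3ccccc3F)c2)[n:6][s:5]1>>O=[C:9]=[O:7].Fc1ccccc1-c1cccc([C:1]#[N+:6][S-:5])c1`: C1-O7 and S5-C9. Nothing forms as drawn: no new bond joins two atoms that were apart.

B: Walk me round the ring in the reactant. Which atoms does it hold?

A: Five, in the order C9, O7, C1, N6, S5, and S5 closes back onto C9. C9 carries the exocyclic carbonyl oxygen, and C1 carries the aryl group.

B: What is that aryl group?

A: A phenyl ring joined to C1, with an ortho-fluorophenyl group at its meta position.

B: Does the fluorine touch any of this?

A: It stands on the outer phenyl ring, and no bond to it changes.

B: So what does cutting C1-O7 and S5-C9 take out of the ring?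

A: C9 leaves with O7 and the exocyclic oxygen, and those three atoms are `O=C=O`, carbon dioxide.

B: And what stays on the aryl group?

A: C1, N6 and S5 stay as an open chain, `Fc1ccccc1-c1cccc(C#[N+][S-])c1`, with the nitrogen-sulfur bond intact.

B: How do the remaining bonds read in the drawn products?

A: C1-N6 is a triple bond in the chain, with a formal positive charge on N6 and a formal negative charge on S5. C9-O7 is a double bond in the carbon dioxide, and the exocyclic oxygen keeps its double bond to C9.

B: So one neutral ring gives two fragments. How high is the step that gets there?

A: No structure was relaxed in a solvent: each number there rests on single points at the gas-phase geometries and is set against the gas phase; energies are electronic, at B3LYP-D3(BJ)/def2-SVP, the barrier counted from the minimum at the reactant end of the path; 0.5 kcal/mol or less counts as about the same.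

B: Take the path from the closed ring to the two fragments.

A: The calculation finds a barrier of 33.6 kcal/mol in the gas phase.

B: For acetonitrile, the conductor-like model lowers the barrier by 1.1 kcal/mol; SMD lowers it by 1.4 kcal/mol.

A: For toluene, the conductor-like model lowers the barrier by 0.5 kcal/mol; SMD lowers it by 0.9 kcal/mol: the first counts as about the same as in the gas phase.

B: Of the two solvents in the conductor-like model, acetonitrile gives the lower barrier, by 0.6 kcal/mol.

A: Charges are IAO charges.

B: The labelled atoms are C1, S5, N6, O7 and C9, all in the ring as drawn; C1-O7 and S5-C9 break, C1-N6 becomes a triple bond and C9-O7 a double bond.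

A: At the transition state the labelled atoms bear 0.19 e less charge, signs aside, than at the reactant end of the path.

In every 100 steps computed alike whose labelled atoms bear over 0.10 e less charge, signs aside, at the transition state, acetonitrile in the conductor-like model lowers the barrier in 31, raises it in 34 and leaves it about the same in 35: this step belongs to the 31 with the lower barrier; in SMD acetonitrile lowers this step's barrier. On the same geometries the more reliable ωB97M-V/def2-TZVP gives this step a gas-phase barrier of 41.1 kcal/mol.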